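`[N-:2]=[N+:1]=[O:5].CCOC(=O)[CH:9]=[C:4](C)C>>CCOC(=O)[C@H:9]1[N:2]=[N:1][O:5][C:4]1(C)C`

`[N-:2]=[N+:1]=[O:5].C[C:4](C)=[CH:9]C1CCC1>>C[C:4]1(C)[O:5][N:1]=[N:2][C@H:9]1C1CCC1`

The pair shown is made of two reactions of a single class: from left to right as drawn, a 1,3-dipolar cycloaddition of nitrous oxide to an alkene each time.

One group is swapped between the two reactions: the group on C9 is an ethoxycarbonyl group in the ethoxycarbonyl member and a cyclobutyl ring in the cyclobutyl member. The ethoxycarbonyl group is attached through its carbonyl carbon, the cyclobutyl ring through one of its four ring carbons. The left-hand side of each reaction has two separate molecules. One is nitrous oxide, the chain of N2, N1 and O5, drawn with a formal negative charge on N2 and a formal positive charge on N1. The other is the alkene, with a double bond between C4 and C9; C4 carries two methyl groups, and C9 carries one hydrogen and the swapped group. The right-hand side has one molecule, a five-membered ring running C9, N2, N1, O5, C4 and back to C9. For both members, O5-C4 forms and N2-C9 forms. C4-C9 drops to a single bond, O5-N1 drops to a single bond, and the two formal charges are gone. The swapped group sits directly on C9 on each side: an alkene carbon on the left, and on the right a ring carbon bonded to N2 and C4.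

Reactants and products keep their gas-phase structures, and the solvent model is applied to these in a single-point calculation; the level B3LYP-D3(BJ)/def2-SVP and electronic energy are common to the four reaction energies; for both members the reaction energy is taken between the separate, relaxed molecules of the two sides, right-hand side less left-hand side; reaction energies are ranked with their signs, the more negative being the lower, and not ranked at 1.0 kcal/mol or less apart.

In the gas phase the ethoxycarbonyl member shows a reaction energy of -3.1 kcal/mol, the cyclobutyl member one of -10.0 kcal/mol, so that the cyclobutyl member lies 6.9 kcal/mol lower.

The ethoxycarbonyl member has a reaction energy of -4.3 kcal/mol in a conductor-like polarizable continuum model of toluene, the cyclobutyl member one of -11.6 kcal/mol; the cyclobutyl member's reaction energy is the lower of the two, by 7.3 kcal/mol.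

The cyclobutyl member's reaction energy less the ethoxycarbonyl member's equals the energy of an exchange on paper, in which the cyclobutyl member's reaction runs forwards and the ethoxycarbonyl member's backwards.

Putting the conductor-like model of toluene in place of the gas phase shifts the ethoxycarbonyl member's reaction energy by -1.2 kcal/mol and the cyclobutyl member's by -1.6 kcal/mol; the difference reads -6.9 kcal/mol in the gas phase and -7.3 kcal/mol in the conductor-like model of toluene and so changes by 0.4 kcal/mol.

The count for this class covers 104 pairs built from 119 reactions: the median sizes are 0.9 kcal/mol for the shift of a reaction energy and 0.3 kcal/mol for the change of a difference; in eight pairs out of ten the change stays at 0.6 kcal/mol or less; of 76 pairs with a lower member in the gas phase, that member is still the lower in the conductor-like model of toluene in 68, the other one in none, and the call is too close in 8; that count includes this pair.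

Looking ahead to the next pair of this class, carry the difference in the gas phase over unchanged; eight times out of ten the difference in the conductor-like model of toluene lies within 0.6 kcal/mol of that; the lower member stays the lower in 68 of 76 pairs that can be ranked; the 0.3 kcal/mol of a difference compares with 0.9 kcal/mol for a reaction energy on its own: at least double; the counts compare one setting with the other and give no verdict on the continuum model.

This pair: a change of 0.4 kcal/mol in the difference, within the 0.6 kcal/mol that covers eight pairs in ten; the ranking is the same both times: the cyclobutyl member lies lower in the gas phase and in the conductor-like model of toluene.

How often such an estimate holds was counted on some computed cases of the class; for further cases it may hold less often.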